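`C[C@@H]1C[C@:6]2(C)[N:1]=[N:4][C@H:5]1[N:8]=[N:7]2>>C[C@@H]1C[C:6](C)=[N:1][N:4]=[CH:5]1.[N:8]#[N:7]`

`C[C@:6]12C[C@H](Sc3ccccc3)[C@H:5]([N:4]=[N:1]1)[N:8]=[N:7]2>>C[C:6]1=[N:1][N:4]=[CH:5][C@@H](Sc2ccccc2)C1.[N:8]#[N:7]`

Read from left to right, both reactions drawn here are of one class: each is a retro-Diels-Alder loss of dinitrogen from the bridged adduct of an azine and an alkene or allene.

The methyl member has a methyl group on one ring carbon, and the phenylthio member has a phenylthio group on that same carbon; this is the single change between the two. Each reactant is a bridged bicyclic molecule with C5 and C6 as its bridgehead carbons. Three bridges of two atoms each run between them: N1 and N4; N7 and N8; and a carbon bridge made of a methylene and the carbon that bears the changed group. C5 carries a hydrogen, and C6 carries a methyl group in both members.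

In both reactions two bonds break, C6-N7 and N8-C5, and no bond forms between atoms that were apart. In the drawn products, C6-N1 rises to a double bond, C5-N4 rises to a double bond, N4-N1 drops to a single bond, and N7-N8 rises to a triple bond.

The changed group sits on neither C5 nor C6. Its carbon is bonded directly to C5, an atom that loses a bond, and the methylene stands between that carbon and C6. The phenylthio group is attached to the ring through its sulfur.

Each reaction gives two products: dinitrogen and a ring that keeps the carbon bridge. That ring has six members, with two nitrogens side by side, and the changed group stays on its carbon.

Each structure is optimised at B3LYP-D3(BJ)/def2-SVP, and the harmonic frequencies are computed on it at the same level; all barriers here come from one level, B3LYP-D3(BJ)/def2-SVP, in the gas phase; no lower barrier is named where the two lie within 1.0 kcal/mol; the zero of both barriers is the reactant at its lowest located minimum; zero-point-corrected means that the zero-point energy of the harmonic vibrations is added to the electronic energy.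

In electronic energy one finds a barrier of 9.9 kcal/mol for the methyl member and of 8.4 kcal/mol for the phenylthio member; the gap is 1.5 kcal/mol, and the lower barrier is the phenylthio member's.

In the zero-point-corrected energy the calculation gives 8.0 kcal/mol for the methyl member and 6.6 kcal/mol for the phenylthio member: the phenylthio member has the lower barrier, by 1.4 kcal/mol.

Going from electronic energy to the zero-point-corrected energy, the barrier of the methyl member moves by -1.9 kcal/mol, that of the phenylthio member by -1.8 kcal/mol: the gap (the phenylthio member's barrier less the methyl member's) goes from -1.5 kcal/mol to -1.4 kcal/mol and so moves by 0.1 kcal/mol.

Taking the counted pairs of the class together, 416 pairs of 385 reactions, the median size of a barrier's move is 1.9 kcal/mol, that of a gap's move 0.1 kcal/mol; 0.1 kcal/mol or less is the move of eight gaps in ten; where the gap is called in electronic energy, in 71 pairs, the order holds in the zero-point-corrected energy in 59, turns in none and is too close to call in 12; this pair is one of those counted.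

Where a further pair of the class comes in, the gap in the zero-point-corrected energy is usually found within 0.1 kcal/mol of the gap in electronic energy; a barrier by itself moves by 1.9 kcal/mol in the median, at least twice as far as a gap (0.1 kcal/mol); the 0.1 kcal/mol comes from the spread of the gaps' moves and says nothing of the error of the harmonic treatment.

Worked on this pair: a move of 0.1 kcal/mol, within the allowance of 0.1 kcal/mol; the order of the two holds, with the phenylthio member the lower in electronic energy as in the zero-point-corrected energy.

How often such an estimate holds was counted on some computed cases of the class; for further cases it may hold less often.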